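Notes to self on the amidine shift `[H]/N=[C:9](/N)[C:4](C)(C)/[C:6](N)=[N:3]\[H]>>[H]/N=[C:9](/N)[NH:3][C:6](N)=[C:4](C)C`. The forecaster thought of a shift of a carbon group from carbon to nitrogen, done in one go. It pictured C9 bridging C4 and N3 in a four-membered ring at the transition state.

What the drawings themselves show. In the reactant `[H]/N=[C:9](/N)[C:4](C)(C)/[C:6](N)=[N:3]\[H]`, C9 is bonded to C4, and C4 carries two methyl groups and C6. C6 bears an amino group and is doubly bonded to N3. In the product `[H]/N=[C:9](/N)[NH:3][C:6](N)=[C:4](C)C`, C9 is bonded to N3. So N3-C9 forms and C9-C4 breaks. C6-C4 rises to a double bond, and N3-C6 drops to a single bond. The four reacting atoms N3, C6, C4 and C9 make up the ring.

Now the reasoning toward the guesses. The forecaster reasoned that a four-centre shift should be costly, since the migrating carbon would have to keep two partial bonds in a small ring while the pi system reorganises. The forecaster argued that several things should bring the cost down. It thought the bond from the quaternary carbon to C9 would be weakened from the outset by the two methyl groups next to it. It reasoned that C9 could tolerate partial positive or radical character, since its two nitrogens should stabilise it. It thought the lone pair on N3 could begin bonding while the old bond was still largely intact. On geometry, the forecaster reasoned that the small ring would force both partial bonds to be rather long and of like extent. The breaking bond was expected to be the longer of the two. The forecaster concluded that the transition state would be central, since it pictured both bonds as about half changed.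

Next, what the calculation gives, geometry first. The saddle point has lengths of 2.17 Å for N3-C9 and 2.36 Å for C9-C4 at the transition state. A convention for what comes next: by bond order is meant the Wiberg bond order in the IAO basis, by charge the IAO charge, at B3LYP-D3(BJ)/def2-SVP on the data set's geometries. The calculation gives N3-C9 with a bond order of 0.26 at the transition state and C9-C4 with a bond order of 0.20. The two bonds inside the carbon-carbon-nitrogen unit come out as C6-C4 with a bond order of 1.29 and N3-C6 with a bond order of 1.19. On how far each of the two has come: N3-C9 has made 24% of its change in bond order, and C9-C4 has made 79% of its change in bond order. Comparing them in that one picture: at the transition state, N3-C9 is less advanced than C9-C4. So the guess that N3 could begin bonding while the old bond was still largely intact is not borne out there. Nor is the guess that both bonds would be about half changed: N3-C9 falls short of that, and C9-C4 is past it. For the pair as a whole, on average the two forming and breaking bonds stand at 51% of their change in bond order at the transition state. The charges in the ring are 0.36 e on C9, -0.12 e on C4 and -0.63 e on N3.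

Now the energies. Convention: what follows is electronic energy at B3LYP-D3/TZVP in the gas phase wherever nothing else is named, with each barrier counted from the reactant as the data set optimised it on its own. Bond orders and charges are ours, at B3LYP-D3(BJ)/def2-SVP on the geometries of the RGD1 data set; the energies are that set's own, at B3LYP-D3/TZVP; the set assigned the saddle point to this reaction with a trained classifier, and it reports no path followed from it at a DFT level. For the forward direction the calculation gives a barrier of 75.3 kcal/mol in electronic energy at B3LYP-D3/TZVP in the gas phase (above the reactant as the data set optimised it on its own). For the two sides against each other it gives a reaction energy in electronic energy at B3LYP-D3/TZVP in the gas phase (between the molecules of the two sides, each as the data set optimised it on its own) that comes to 2.5 kcal/mol. The way back has a 72.7 kcal/mol reverse barrier in electronic energy at B3LYP-D3/TZVP in the gas phase (above the product as the data set optimised it on its own).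

Verdicts, item by item. On the forming bond: the blind forecast of 2.00 Å for N3-C9 at the transition state was 0.17 Å too short. On the breaking bond: the forecast of 2.20 Å for C9-C4 was 0.16 Å too short. On the look of the transition state: the blind forecast that the transition state would be central holds: the transition state is central. On the barrier: the blind forecast of 45.0 kcal/mol for the barrier in electronic energy at B3LYP-D3/TZVP in the gas phase (above the reactant as the data set optimised it on its own) was 30.3 kcal/mol too low.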